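The forecaster could see the drawn structures and the bonds that change, and it could see nothing computed: no energy, no length, no bond order, no charge. That is the position of a chemist looking at a reaction scheme before anyone has opened a modelling program.

The step as drawn runs `C[N-:1][N+:5]#[C:9]C(F)(F)F.CC(=O)OCC[C:3]#[CH:6]>>CC(=O)OCC[c:3]1[n:1](C)[n:5][c:9](C(F)(F)F)[cH:6]1`.

As drawn, from left to right, this step is a 1,3-dipolar cycloaddition of a nitrile imine to an alkyne.

Partner A is `C[N-:1][N+:5]#[C:9]C(F)(F)F`, which bears N1, N5 and C9, and partner B is `[CH:6]#[C:3]CCOC(C)=O`, which bears C3 and C6.

Start with the drawing. In partner A a methyl group sits on N1, which carries the formal negative charge. N1 is joined to N5, which carries the formal positive charge, and N5 is joined to C9 by a triple bond as drawn. C9 bears the trifluoromethyl group. In partner B the triple bond joins C3 and C6. C6 carries the only alkyne hydrogen, and C3 carries a chain of two methylenes that ends in the ester group. Two bonds form, C9-C6 and N1-C3, and the product has a five-membered ring holding N1, N5, C9, C6 and C3.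

The forecaster reasoned that the trifluoromethyl group would pull electrons strongly and make C9 the most electrophilic end of the dipole. It reasoned that electrons should flow mainly from the alkyne into the dipole. The forecaster expected the open terminal carbon C6 to carry the larger share of the alkyne's filled orbital, so C9-C6 should be the shorter of the two forming bonds at the transition state. The forecaster expected N1-C3 to stay the longer one, because the methyl group on N1 should press a little on the chain at C3. The forecaster judged the dipole to be highly reactive and thought the trifluoromethyl group would narrow the orbital gap further, so the barrier should be low. The forecaster expected a strongly exothermic reaction, so the transition state should come early, with both forming bonds still long.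

Now to the calculation, and to the plainest practical question: how high is the climb? The setting, unless another is named: electronic energy, ωB97M-V/def2-TZVP//B3LYP-D3(BJ)/def2-SVP, the gas phase, with a barrier measured from the separated molecules. The calculation gives a 6.3 kcal/mol barrier at ωB97M-V/def2-TZVP//B3LYP-D3(BJ)/def2-SVP in the gas phase, in electronic energy, above the separated molecules. The blind forecast of 11.0 kcal/mol for the barrier in electronic energy above the separated molecules at ωB97M-V/def2-TZVP//B3LYP-D3(BJ)/def2-SVP in the gas phase proved 4.7 kcal/mol too high. The step as a whole comes with a -120.2 kcal/mol reaction energy at ωB97M-V/def2-TZVP//B3LYP-D3(BJ)/def2-SVP in the gas phase, in electronic energy, between the separate, relaxed molecules of the two sides.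

Next comes the geometry at the top of the climb. The optimised structure has C9-C6 measuring 2.21 Å at the transition state. The forecast of 2.20 Å for C9-C6 proved 0.01 Å too short, which counts as a hit. The second forming bond appears with N1-C3 measuring 2.67 Å. The forecast of 2.45 Å for N1-C3 proved 0.22 Å too short. For comparison, the product has C9-C6 measuring 1.41 Å at the product end of the path and N1-C3 measuring 1.37 Å.

Lengths alone give only part of the story, and bond orders and charges fill in the rest. Here the bond orders are of Wiberg's kind, in the IAO basis and the charges are IAO charges, at B3LYP-D3(BJ)/def2-SVP. For the forming bonds themselves, the bond order of N1-C3 at the transition state, 0.14, is smaller than that of C9-C6, 0.25. Among the bonds already present in the partners, the calculation has a bond order of 1.58 for N5-N1 at the transition state, a bond order of 1.95 for C9-N5 and a bond order of 2.63 for C6-C3. As for the charge between the two molecules, partner A has taken up 0.03 e of charge at the transition state, and partner B has given up 0.03 e of charge at the transition state.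

What does it cost to bring the two molecules into this arrangement? Getting partner A ready for bonding costs an electronic distortion energy of partner A of 9.8 kcal/mol at B3LYP-D3(BJ)/def2-SVP in the gas phase. Partner B pays an electronic distortion energy of partner B of 5.8 kcal/mol at B3LYP-D3(BJ)/def2-SVP in the gas phase. Against these bills stands an electronic interaction energy of -14.9 kcal/mol between the two distorted partners at the transition state at B3LYP-D3(BJ)/def2-SVP in the gas phase.

That leaves the question of where on the path the top of the climb sits. The path has a single stage. Along the path C9-C6 changes before N1-C3. The calculation assigns the two forming bonds a synchronicity of 0.73 at the transition state. C9-C6 stands at 19% of its change in bond order at the transition state, and N1-C3 stands at 11% of its change in bond order. The two forming bonds have made 15% of their change in bond order on average. The blind forecast that the transition state would be early holds: the saddle point is early.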